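`N/[N:6]=[CH:7]/[C@H:1](N)[OH:8]`

Start with the ring of four reacting atoms at the saddle point, C1, N6, C7 and O8, and keep your eye on those four as you read the reaction: `N/[N:6]=[CH:7]/[C@H:1](N)[OH:8]>>N[N:6]1[C@@H:7]([OH:8])[C@H:1]1N`. A carbon-nitrogen bond forms, a carbon-oxygen bond forms, a carbon-oxygen bond breaks and a carbon-nitrogen double bond becomes a single bond: this pattern the step shares with the other members of its class, steps that start from one molecule, all from a public data set, all recomputed at one level. Of a structure only the changing bonds, and which of them have an atom in common, decide on membership; 9 non-hydrogen atoms is the largest member's size.

What do you have on the left? You have one open molecule with six non-hydrogen atoms and no ring drawn. What sits on each of the four atoms? N6 carries an amino group and is double-bonded to C7. C7 carries one hydrogen and is joined to C1. C1 carries a second amino group, one hydrogen and the hydroxyl group whose oxygen is O8. Where does O8 end up? It ends up on C7: C1-O8 breaks and C7-O8 forms. And what about N6? C1-N6 forms, and C7-N6 drops to a single bond. What do you have on the right? You have a new three-membered ring in which N6 carries its amino group, C7 carries the hydroxyl group and one hydrogen, and C1 carries its amino group and one hydrogen.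

Measured from the minimum at the reactant end of the path, the two barriers share one level, B3LYP-D3(BJ)/def2-SVP in the gas phase, which also gave geometries and harmonic frequencies; in this class one molecule passes through the saddle point. A barrier with zero-point energy is the electronic barrier plus the change in the energy that vibrations retain at absolute zero. This step's barrier: 55.5 kcal/mol in electronic energy, 53.4 kcal/mol with zero-point energy; the correction is -2.1 kcal/mol. In the 64 steps counted for this class the median correction is -2.2 kcal/mol, four in five from -3.2 kcal/mol to -1.3 kcal/mol; this step's correction lies inside that range. On a further step of the class take 2.2 kcal/mol off the electronic barrier and keep a margin of 1.0 kcal/mol: that held in at least four of five counted steps. Here: 55.5 kcal/mol less 2.2 kcal/mol leaves 53.3 kcal/mol, against 53.4 kcal/mol computed: 0.1 kcal/mol apart, inside the margin.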